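For `CC1(C)C[C@H:6]2[N:4]=[N:2][C@:5]1(C)[N:7]=[N:3]2>>CC1(C)C[CH:6]=[N:4][N:2]=[C:5]1C.[N:3]#[N:7]`, the bonds that have to be broken are C5-N7 and N3-C6, and none has to be made between atoms not already joined. As drawn, from left to right, this step is a retro-Diels-Alder loss of dinitrogen from the bicyclic adduct of an azine and an alkene. The reactant `CC1(C)C[C@H:6]2[N:4]=[N:2][C@:5]1(C)[N:7]=[N:3]2` is a bicyclic molecule with C5 and C6 as its bridgeheads, linked by three bridges of two atoms each: N2 and N4; N3 and N7; and a methylene paired with a ring carbon that bears two methyl groups. Each pair of bridging nitrogens is joined by a double bond. C5 carries a methyl group and is bonded to the dimethyl-bearing carbon, while C6 carries a hydrogen and is bonded to the methylene. The product side holds two molecules. One is dinitrogen, `[N:3]#[N:7]`, made up of N3 and N7, where N7-N3 rises to a triple bond. The other, `C[C:5]1=[N:2][N:4]=[CH:6]CC1(C)C`, is a six-membered ring of C5, N2, N4, C6, the methylene and the dimethyl-bearing carbon. In this ring C5-N2 rises to a double bond, C6-N4 rises to a double bond, and N4-N2 drops to a single bond. On the left C5 and C6 are drawn with defined configuration; on the right neither is a stereocentre. Each reaction energy is taken between the separate, relaxed molecules of the two sides; one set of geometries, optimised at B3LYP-D3(BJ)/def2-SVP, serves both levels; electronic energies in the gas phase are used throughout. At B3LYP-D3(BJ)/def2-SVP this step's reaction energy is -32.6 kcal/mol; at B3LYP-D3(BJ)/def2-TZVP it is -38.0 kcal/mol: a shift of -5.4 kcal/mol. Among the 538 steps counted for this class, the median shift is -5.9 kcal/mol and eight of ten fall between -6.4 kcal/mol and -5.3 kcal/mol; this step, one of those counted, lies inside that span. With a further step of this class in hand, its reaction energy at B3LYP-D3(BJ)/def2-SVP less 5.9 kcal/mol stands for the one at B3LYP-D3(BJ)/def2-TZVP; 0.6 kcal/mol is the margin, that span's farthest reach from its median; the margin tells how well the one level can stand in for the other in this class, not how accurate either is. This step by the rule: -32.6 kcal/mol less 5.9 kcal/mol comes to -38.5 kcal/mol; the value computed at B3LYP-D3(BJ)/def2-TZVP is -38.0 kcal/mol, 0.5 kcal/mol away, inside the margin.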